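The 3-furyl member, then the 4-pyridyl member: `C[C:2](=[O:8])[C@H:7](c1ccoc1)[SiH:1](C)C>>C/[C:2]([O:8][SiH:1](C)C)=[CH:7]/c1ccoc1` and `C[C:2](=[O:8])[C@@H:7](c1ccncc1)[SiH:1](C)C>>C/[C:2]([O:8][SiH:1](C)C)=[CH:7]/c1ccncc1`.

As drawn, from left to right, either reaction is a 1,3-shift of a silyl group from carbon to oxygen.

Single change between the two: the group on C7, a 3-furyl ring in the 3-furyl member and a 4-pyridyl ring in the 4-pyridyl member. The 3-furyl ring has five ring atoms, one of them oxygen, and is attached through a carbon one atom removed from that oxygen. The 4-pyridyl ring has six ring atoms, one of them nitrogen, and is attached through the carbon opposite that nitrogen. Each reactant is a methyl ketone: C2 carries a methyl group and the double bond to O8, and is bonded to C7. C7 carries a hydrogen, the ring and Si1; Si1 carries two methyl groups and a hydrogen. In both reactions Si1-O8 forms and Si1-C7 breaks, C7-C2 rises to a double bond, and C2-O8 drops to a single bond. The changed group sits directly on a reacting atom, C7, and the ring's own bonds take no part in the drawn changes. Each product is a silyl enol ether: O8 links Si1 to C2, and C7 keeps its hydrogen and its ring.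

Either member's barrier starts from the reactant at its lowest located minimum; the geometries come from the gas phase for both media; all barriers here are electronic energies from one level, B3LYP-D3(BJ)/def2-SVP; a gap is called only where it is larger than 1.0 kcal/mol. For the 3-furyl member the barrier in the gas phase is 35.2 kcal/mol, for the 4-pyridyl member it is 33.8 kcal/mol; the 4-pyridyl member's is the lower by 1.4 kcal/mol. In a conductor-like polarizable continuum model of acetonitrile, the 3-furyl member has a barrier of 35.9 kcal/mol and the 4-pyridyl member one of 34.0 kcal/mol: the two lie 1.9 kcal/mol apart, and the 4-pyridyl member has the lower barrier. The barriers move by +0.7 kcal/mol for the 3-furyl member and by +0.2 kcal/mol for the 4-pyridyl member between the gas phase and the conductor-like model of acetonitrile; the gap between the two, counted as the 4-pyridyl member's barrier less the 3-furyl member's, changes from -1.4 kcal/mol to -1.9 kcal/mol, by 0.5 kcal/mol. Across 196 counted pairs of 185 reactions in this class, a gap moves by 0.5 kcal/mol in the median where a barrier moves by 0.8 kcal/mol (sizes alone), and by 0.9 kcal/mol or less in eight pairs of ten; counted over the 127 pairs whose gap is called in the gas phase: the same order in the conductor-like model of acetonitrile in 114, the other order in none, too close to call in 13; the count takes in this pair too. Should a further pair of this class come up, what the gap is in the gas phase serves as the estimate in the conductor-like model of acetonitrile, and eight of ten stay within 0.9 kcal/mol of that; against a gap's 0.5 kcal/mol, a barrier's own median move is 0.8 kcal/mol: more, but not twice as much; these numbers are on the change of medium alone, not on how true the continuum model is. For this pair the gap's move is 0.5 kcal/mol: within the 0.9 kcal/mol that covers eight cases of ten; the 4-pyridyl member has the lower barrier in the gas phase and in the conductor-like model of acetonitrile alike: the order holds.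

How often such an estimate holds was counted on some computed cases of the class; for further cases it may hold less often.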